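`CN(C[CH3:6])C(O)/[NH+:7]=[C-:9]\O`

Two bonds have to be made, C9-H6 and C9-C6, and one has to be broken, C6-H6. In the reactant `CN(C[CH3:6])C(O)/[NH+:7]=[C-:9]\O` the carbon C9 bears a hydroxyl group and a formal negative charge, and it is drawn with a double bond to N7, which bears the formal positive charge. C6 is the terminal methyl carbon of the ethyl group on the tertiary amine nitrogen, and H6 is one of its hydrogens. In the product `CN1C[CH2:6][CH:9](O)[NH:7]C1O` both C6 and the former H6 are attached to C9. C6 and C9 are already linked through the chain that runs over the amine nitrogen, the hydroxyl-bearing carbon and N7, so the new carbon-carbon bond closes a ring; as drawn, this ring has six members, and the formal charges are gone. C9-N7 drops to a single bond. The whole change is written as `CN(C[CH3:6])C(O)/[NH+:7]=[C-:9]\O>>CN1C[CH2:6][CH:9](O)[NH:7]C1O`.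

At the saddle point C6, H6 and C9 form a three-membered ring of reacting atoms, while N7 lies outside that ring. The saddle point and the minima on both sides of it were optimised at B3LYP-D3(BJ)/def2-SVP in the gas phase; every other level is applied as a single point on those structures.

How high is the barrier of this step at the level of the optimisation? What do the other levels give for it? By how much does each differ from the optimisation's own level?

A convention comes before the energies: unless something else is named, an energy here is an electronic energy at B3LYP-D3(BJ)/def2-SVP in the gas phase, and a barrier is counted from the minimum at the reactant end of the path. For the insertion of C9 into the bond between C6 and H6, on the geometries optimised at B3LYP-D3(BJ)/def2-SVP, the saddle point's and those of the minima on both sides, the barrier in electronic energy above the minimum at the reactant end of the path in the gas phase comes to 39.4 kcal/mol at B3LYP-D3(BJ)/def2-SVP, 41.0 kcal/mol at B3LYP/def2-SVP, 45.8 kcal/mol at M06-2X/def2-TZVP and 46.8 kcal/mol at ωB97M-V/def2-TZVP.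

The reaction energies are taken in the same sequence of levels. The optimisation's own level yields a -34.4 kcal/mol reaction energy in electronic energy between the minima at the two ends of the path at B3LYP-D3(BJ)/def2-SVP in the gas phase. With the dispersion term left out, the result is a -32.9 kcal/mol reaction energy in electronic energy between the minima at the two ends of the path at B3LYP/def2-SVP//B3LYP-D3(BJ)/def2-SVP in the gas phase. The next single point provides a -35.3 kcal/mol reaction energy in electronic energy between the minima at the two ends of the path at M06-2X/def2-TZVP//B3LYP-D3(BJ)/def2-SVP in the gas phase. The remaining one provides a -34.7 kcal/mol reaction energy in electronic energy between the minima at the two ends of the path at ωB97M-V/def2-TZVP//B3LYP-D3(BJ)/def2-SVP in the gas phase.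

The differences in the barrier are stated against the optimisation's own level. As to the dispersion correction, at B3LYP-D3(BJ)/def2-SVP, in electronic energy, the D3(BJ) dispersion term lowers the barrier, counted from the minimum at the reactant end of the path, by 1.5 kcal/mol. For the second kind of single point, going from B3LYP-D3(BJ)/def2-SVP to M06-2X/def2-TZVP//B3LYP-D3(BJ)/def2-SVP, in electronic energy in the gas phase, raises the barrier, counted from the minimum at the reactant end of the path, by 6.4 kcal/mol. Finally, going from B3LYP-D3(BJ)/def2-SVP to ωB97M-V/def2-TZVP//B3LYP-D3(BJ)/def2-SVP, in electronic energy in the gas phase, raises the barrier, counted from the minimum at the reactant end of the path, by 7.3 kcal/mol.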